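I start at the reactant end, with the anion as drawn, and I write the whole step down: `CC[C:5](CC)([C:4](=[O:9])[O-:8])[N+:2](=[O:3])[O-:6]>>CC[C:5](CC)=[N+:2]([O-:3])[O-:6].[C:4](=[O:9])=[O:8]`. As drawn, from left to right, this step is a loss of carbon dioxide from a nitroacetate anion.

Now I read the left side. C5 is a carbon with four neighbours: two ethyl groups, C4 and N2. C4 is the carboxylate carbon. It carries O9 by a double bond and O8 by a single bond, and O8 holds a negative charge. N2 is the nitro nitrogen, and it holds a positive charge. It carries O3 by a double bond and O6 by a single bond, and O6 holds a negative charge. That makes one negative charge overall.

Then the right side. Two species stand there. One is carbon dioxide, built from C4, O8 and O9. The other keeps C5, N2, O3, O6 and both ethyl groups. C5 and N2 are doubly bonded there, and O3 and O6 each hold a negative charge. This species is still an anion.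

I list the changes and commit to them. One bond breaks in the drawing. C4-C5 breaks. O8-C4 rises to a double bond. C5-N2 rises to a double bond. N2-O3 drops to a single bond.

That settles the drawing. Now I walk the path, and I fix my terms for it. By bond order is meant the Wiberg bond order in the IAO basis, by charge the IAO charge. Unless something else is named, barriers are counted from the minimum at the reactant end of the path and given in electronic energy, in a conductor-like polarizable continuum model of water, at B3LYP-D3(BJ)/ma-def2-SVP (with p functions on hydrogen); the geometries were optimised in that medium too.

The bond to watch is C4-C5, the one that breaks. The point at 4% of the stretch of the path in which the bonds change has an electronic energy at B3LYP-D3(BJ)/ma-def2-SVP (with p functions on hydrogen) in a conductor-like polarizable continuum model of water of 2.1 kcal/mol above the minimum at the reactant end of the path, with 1.65 Å for C4-C5 (bond order 0.80).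

Where does C4-C5 reach the middle of its change? C4-C5 reaches half of its change at 51% of the stretch of the path in which the bonds change.

Where does the transition state lie? 73% of that stretch lies before the transition state.

And how far has the bond change come there? Judged by how far the bond change has come at the transition state, 78% (under 40% early, over 60% late), the transition state is late; the per cent of the stretch says where it lies on the way, which is another measure.

How high is the climb to it? For this step the calculation finds a barrier of 14.8 kcal/mol above the minimum at the reactant end of the path, in electronic energy at B3LYP-D3(BJ)/ma-def2-SVP (with p functions on hydrogen) in a conductor-like polarizable continuum model of water. I set beside it a barrier of 19.6 kcal/mol above the minimum at the reactant end of the path, in electronic energy at ωB97M-V/def2-TZVP//B3LYP-D3(BJ)/ma-def2-SVP (with p functions on hydrogen) in a conductor-like polarizable continuum model of water.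

The path has a single stage.

Again I look at C4-C5, the bond between the carboxylate carbon and C5. The point at 99% of the stretch of the path in which the bonds change has an electronic energy at B3LYP-D3(BJ)/ma-def2-SVP (with p functions on hydrogen) in a conductor-like polarizable continuum model of water of 13.1 kcal/mol above the minimum at the reactant end of the path, with 2.62 Å for C4-C5 (bond order 0.05). At 99% of that stretch the path is not yet at its end: the energy there lies 2.3 kcal/mol above the minimum at the product end of the path. The step as a whole carries a reaction energy of 10.8 kcal/mol between the minima at the two ends of the path, in electronic energy at B3LYP-D3(BJ)/ma-def2-SVP (with p functions on hydrogen) in a conductor-like polarizable continuum model of water.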